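The forecaster saw the structures, the bonds that change, the level and the medium. It saw no number from the calculation. I start from the same place and read the drawing before anything else. The step as drawn is `c1coc([CH2:5][OH:1])n1.C1CC1[N:9]=[CH2:6]>>c1coc([CH:5]=[O:1])n1.C1CC1[NH:9][CH3:6]`. The step drawn here, read from left to right, is an uncatalysed transfer of two hydrogens from an alcohol to an imine. Partner A is `[OH:1][CH2:5]c1ncco1`, which bears O1, H5, C5 and H1, and partner B is `[CH2:6]=[N:9]C1CC1`, which bears C6 and N9.

Now the atoms, one by one. C5 carries H5 and O1, and O1 carries H1. C5 also sits on a five-membered ring that holds one oxygen and one nitrogen. N9 carries a three-membered ring and is double-bonded to C6. Two bonds break: H5-C5 and O1-H1. Two bonds form: H5-C6 and H1-N9. So H5 goes from carbon to carbon, and H1 goes from oxygen to nitrogen. C5-O1 gains double-bond character, and C6-N9 drops to a single bond. That settles the drawing. I commit to it and move on.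

What would a reader of these structures say next? The forecaster reasoned that two strong bonds would have to part at once. It argued that no catalyst or charged species would be there to assist. The ring on C5 should make H5 less willing to leave, and that should raise the barrier. The group on N9 should help N9 take H1, but it should do little for C6. The forecaster reasoned that the proton move to the basic nitrogen would run ahead of the hydride move. H1-N9 should then be short already, a little above its final length. H5 should sit between C5 and C6, with H5-C6 still stretched. The forecaster judged the bond orders of the changing bonds to be comparable, and it concluded that the transition state would be central.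

Now the calculation. I go to the saddle point and take the forming bonds one at a time. The optimised structure has H5-C6 at 1.52 Å at the transition state, and the finished bond comes to H5-C6 at 1.11 Å at the product end of the path. The blind forecast of 1.42 Å for H5-C6 at the transition state proved 0.10 Å too short, which counts as a hit. On the nitrogen side I find H1-N9 at 1.14 Å, and the finished bond comes to H1-N9 at 1.02 Å at the product end of the path. The blind forecast of 1.22 Å for H1-N9 at the transition state proved 0.08 Å too long, which counts as a hit.

Next, the breaking bonds. They start from H5-C5 at 1.11 Å at the reactant end of the path and O1-H1 at 0.99 Å. The saddle point has H5-C5 at 1.29 Å at the transition state and O1-H1 at 1.38 Å.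

Lengths are one view of the structure. I turn to the bonding itself. By bond order is meant the Wiberg bond order in the IAO basis, by charge the IAO charge, at B3LYP-D3(BJ)/def2-SVP. I take the two hydrogens in turn. The bond order of H5-C6 at the transition state, 0.33, is smaller than that of H1-N9, 0.61. The bond order of O1-H1 at the transition state, 0.28, is smaller than that of H5-C5, 0.57. Taken one by one, these bond orders lie further apart than the forecaster's guess of comparable values. For H5, H5-C5 has covered 38% of the way to its product bond order at the transition state, and H5-C6 has covered 36% of the way to its product bond order. For H1, O1-H1 has covered 65% of the way to its product bond order, and H1-N9 has covered 63% of the way to its product bond order. The two bonds between heavy atoms show a C5-O1 bond order of 1.28 and a C6-N9 bond order of 1.45. On average the four forming and breaking bonds stand at 51% of their change in bond order. Along the path the bonds change in one stage. On the look of the saddle point, the blind forecast that the transition state would be central holds: the transition state is central.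

That leaves the energy, and I need a convention for it. The level is ωB97M-V/def2-TZVP//B3LYP-D3(BJ)/def2-SVP in the gas phase, the energies are given in electronic energy and a barrier is counted from the complex of the two partners, unless something else is named. What does the saddle point cost each partner? The electronic distortion energy of partner A at B3LYP-D3(BJ)/def2-SVP in the gas phase, 66.0 kcal/mol, is larger than that of partner B, 8.7 kcal/mol. Against that stands an electronic interaction energy of -55.2 kcal/mol between the two distorted partners at the transition state at B3LYP-D3(BJ)/def2-SVP in the gas phase. Now the orbitals of the two partners. The gap from the HOMO of partner A to the LUMO of partner B at B3LYP-D3(BJ)/def2-SVP, 6.7 eV, and the gap from the HOMO of partner B to the LUMO of partner A at B3LYP-D3(BJ)/def2-SVP, 6.6 eV, are about the same. Charge crosses between them as well. Partner A has taken up 0.06 e of charge at the transition state, and partner B has given up 0.06 e of charge at the transition state.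

Two energies remain. The ends of the path differ by a 1.8 kcal/mol reaction energy at ωB97M-V/def2-TZVP//B3LYP-D3(BJ)/def2-SVP in the gas phase, in electronic energy, between the minima at the two ends of the path. The height of the climb is the last thing I ask about. The barrier in electronic energy above the complex of the two partners in the gas phase, always with the saddle point and the minima on both sides as optimised at B3LYP-D3(BJ)/def2-SVP, comes to 33.0 kcal/mol at B3LYP-D3(BJ)/def2-SVP, 31.7 kcal/mol at PBE0-D3(BJ)/def2-TZVP, 38.1 kcal/mol at ωB97X-D/6-311+G(d,p), 37.7 kcal/mol at ωB97X-D/def2-TZVP and 39.6 kcal/mol at ωB97M-V/def2-TZVP. The blind forecast of 34.0 kcal/mol for the barrier in electronic energy above the complex of the two partners at ωB97M-V/def2-TZVP//B3LYP-D3(BJ)/def2-SVP in the gas phase proved 5.6 kcal/mol too low.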